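The forecaster pictured two molecules on the page and one ring to be made between them. I start there too. I write the step down: `c1ccc([C:9]#[N+:1][CH2-:2])cc1.COC(=O)C[C:6]#[CH:5]>>COC(=O)C[C:6]1=[CH:5][C:9](c2ccccc2)=[N:1][CH2:2]1`. The step drawn here, read from left to right, is a 1,3-dipolar cycloaddition of a nitrile ylide to an alkyne. Partner A is `[CH2-:2][N+:1]#[C:9]c1ccccc1`, which bears N1, C2 and C9, and partner B is `[CH:5]#[C:6]CC(=O)OC`, which bears C5 and C6.

I read the drawing atom by atom. In partner A, C2 is the methylene end, bonded to N1. N1 is bonded in turn to C9, and C9 bears the phenyl group. In partner B, C5 is the terminal alkyne carbon with its hydrogen. C6 is the internal alkyne carbon, and it bears a methylene that leads on to the ester group. Two bonds form: C9-C5 and C2-C6. C5-C6 and N1-C9 are each drawn triple on the left and double on the right. The product has a ring of five atoms.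

Now I follow the forecast, one step at a time. The forecaster reasoned that a nitrile ylide was a high-energy, electron-rich dipole. The barrier should therefore be low. The forecaster judged the alkyne to be only mildly activated. It thought the methylene would insulate the ester group from the triple bond. It also reasoned that placing C2 on the substituted carbon C6 would cost a little. So the forecaster expected a low barrier, though one above the very smallest values of the best-matched cases.

Next would come the lengths. The forecaster argued that the dipole was strongly polarised. C2-C6 should be the shorter forming bond at the transition state, with the nucleophilic carbanion carbon C2 driving it. C9-C5 should be the longer one, with the phenyl group weighing on C9. A low barrier and a strongly exothermic ring closure should put the transition state close to the reactants. The forecaster pictured long forming bonds, an alkyne still close to linear and a dipole bent only slightly. The forecaster concluded that the transition state would be early.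

Now I turn to the calculation, and I take the energy question first. Here the level is ωB97M-V/def2-TZVP//B3LYP-D3(BJ)/def2-SVP in the gas phase, energies are told in electronic energy and a barrier is measured from the separated molecules, save where something else is named. I begin with the orbitals of the separate molecules. Partner A brings the HOMO of partner A at -5.4 eV at B3LYP-D3(BJ)/def2-SVP and the LUMO of partner A at -1.6 eV at B3LYP-D3(BJ)/def2-SVP. Partner B brings the HOMO of partner B at -7.5 eV at B3LYP-D3(BJ)/def2-SVP and the LUMO of partner B at 0.1 eV at B3LYP-D3(BJ)/def2-SVP. The gap from the HOMO of partner B to the LUMO of partner A at B3LYP-D3(BJ)/def2-SVP, 5.9 eV, is larger than the gap from the HOMO of partner A to the LUMO of partner B at B3LYP-D3(BJ)/def2-SVP, 5.5 eV.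

Next I ask what it costs to reach the saddle point. The calculation has an electronic distortion energy of partner A of 9.4 kcal/mol at B3LYP-D3(BJ)/def2-SVP in the gas phase. For the other molecule there is an electronic distortion energy of partner B of 7.7 kcal/mol at B3LYP-D3(BJ)/def2-SVP in the gas phase. Against these stands an electronic interaction energy of -12.4 kcal/mol between the two distorted partners at the transition state at B3LYP-D3(BJ)/def2-SVP in the gas phase. The 9.4 kcal/mol of electronic energy to distort partner A, the 7.7 kcal/mol of electronic energy to distort partner B and the electronic interaction energy of -12.4 kcal/mol between them add up to the barrier of 4.7 kcal/mol in electronic energy above the separated molecules at B3LYP-D3(BJ)/def2-SVP in the gas phase. I commit to the height I came for: the calculation settles on a barrier of 7.9 kcal/mol at ωB97M-V/def2-TZVP//B3LYP-D3(BJ)/def2-SVP in the gas phase, in electronic energy, above the separated molecules. The blind forecast of 10.0 kcal/mol for the barrier in electronic energy above the separated molecules at ωB97M-V/def2-TZVP//B3LYP-D3(BJ)/def2-SVP in the gas phase proved 2.1 kcal/mol too high. Over the whole step comes a -98.3 kcal/mol reaction energy at ωB97M-V/def2-TZVP//B3LYP-D3(BJ)/def2-SVP in the gas phase, in electronic energy, between the separate, relaxed molecules of the two sides.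

Now the forming bonds. I fix the scale at the product, where the optimised structure has C9-C5 at 1.48 Å at the product end of the path and C2-C6 at 1.51 Å. I go back to the saddle point and read C9-C5 at 2.43 Å at the transition state. The forecast of 2.55 Å for C9-C5 proved 0.12 Å too long, which counts as a hit. The other forming bond shows C2-C6 at 2.54 Å. The forecast of 2.25 Å for C2-C6 proved 0.29 Å too short.

Last comes the look of the saddle point. The bond orders are of Wiberg's kind, in the IAO basis and the charges are IAO charges, at B3LYP-D3(BJ)/def2-SVP. The forming bonds show C9-C5 with a bond order of 0.21 at the transition state and C2-C6 with a bond order of 0.19. The bonds already present show C5-C6 with a bond order of 2.65 and C2-N1 with a bond order of 1.48. On charge, partner A has given up 0.11 e of charge at the transition state, and partner B has taken up 0.11 e of charge at the transition state. Along the path the bonds change in one stage. The two forming bonds have made 19% of their change in bond order on average at the transition state. The blind forecast that the transition state would be early holds: the transition state is early.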